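In `[O:5]=[C:3]=CBr` a bromine sits on the carbon next to C3, and C3 carries O5 as its carbonyl oxygen. In `[CH2:2]=[C:9]=O` C2 bears two hydrogens and no other substituent, and C9 next to it carries the ketene oxygen. C2-C3 and C9-O5 form; C2-C9 and C3-O5 each drop to a single bond. The product `O=C1C/C(=C/Br)O1` holds a four-membered ring, with the bromine-bearing carbon outside it on an exocyclic double bond. The step drawn here, read from left to right, is a [2+2] cycloaddition of two ketenes to a 4-alkylidene beta-lactone (the diketene type).

The forecaster argued, mistakenly, that uncatalysed ketene couplings should need heating; simple ketenes in fact dimerise on their own at room temperature. It reasoned that the bromine should make C3 more electrophilic and should lower the barrier a little against the parent dimerisation. The forecaster reasoned further that trading two pi bonds for sigma bonds would release energy despite the cost of closing a four-membered ring.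

What follows is electronic energy at ωB97M-V/def2-TZVP on geometries from B3LYP-D3(BJ)/def2-SVP in the gas phase wherever nothing else is named, with each barrier counted from the separated molecules. For this pair of ketenes the calculation finds a barrier in electronic energy above the separated molecules at ωB97M-V/def2-TZVP//B3LYP-D3(BJ)/def2-SVP in the gas phase that comes to 16.3 kcal/mol. On the height of this saddle point, the blind forecast of 29.0 kcal/mol for the barrier in electronic energy above the separated molecules at ωB97M-V/def2-TZVP//B3LYP-D3(BJ)/def2-SVP in the gas phase came out 12.7 kcal/mol too high. For the product side the calculation gives a -31.1 kcal/mol reaction energy in electronic energy between the separate, relaxed molecules of the two sides at ωB97M-V/def2-TZVP//B3LYP-D3(BJ)/def2-SVP in the gas phase. The blind forecast of -23.0 kcal/mol for the reaction energy in electronic energy between the separate, relaxed molecules of the two sides at ωB97M-V/def2-TZVP//B3LYP-D3(BJ)/def2-SVP in the gas phase came out 8.1 kcal/mol too high.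

The same saddle point carries other numbers when the kind of energy changes. Zero-point energy leads to a barrier in electronic energy with zero-point energy above the separated molecules at ωB97M-V/def2-TZVP//B3LYP-D3(BJ)/def2-SVP in the gas phase that comes to 18.8 kcal/mol. The enthalpy stands as a barrier in enthalpy above the separated molecules at ωB97M-V/def2-TZVP//B3LYP-D3(BJ)/def2-SVP in the gas phase that comes to 17.7 kcal/mol. The harmonic treatment of free energy yields a barrier in free energy (harmonic, 1 atm) above the separated molecules at ωB97M-V/def2-TZVP//B3LYP-D3(BJ)/def2-SVP in the gas phase that comes to 30.3 kcal/mol. With the low modes after Grimme, the result is a barrier in free energy (low modes after Grimme, 1 atm) above the separated molecules at ωB97M-V/def2-TZVP//B3LYP-D3(BJ)/def2-SVP in the gas phase that comes to 30.6 kcal/mol. The standard state of a free energy for dissolved molecules is the reference concentration, molar rather than the pressure of an atmosphere, at which each species is counted. On the molar footing, the harmonic treatment yields a barrier in free energy (harmonic, 1 M) above the separated molecules at ωB97M-V/def2-TZVP//B3LYP-D3(BJ)/def2-SVP in the gas phase that comes to 28.4 kcal/mol. The low modes after Grimme on that footing give a barrier in free energy (low modes after Grimme, 1 M) above the separated molecules at ωB97M-V/def2-TZVP//B3LYP-D3(BJ)/def2-SVP in the gas phase that comes to 28.7 kcal/mol.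

The geometries can stay while the functional changes. On the geometries optimised at B3LYP-D3(BJ)/def2-SVP, the saddle point's and those of the minima on both sides, the barrier in electronic energy above the separated molecules in the gas phase comes to 15.3 kcal/mol at B3LYP-D3(BJ)/def2-SVP, 14.8 kcal/mol at M06-2X/6-31G(d), 11.7 kcal/mol at PBE0-D3(BJ)/def2-SVP, 16.7 kcal/mol at ωB97X-D/def2-SVP and 16.3 kcal/mol at ωB97M-V/def2-TZVP. Pair by pair, set against B3LYP-D3(BJ)/def2-SVP, M06-2X/6-31G(d)//B3LYP-D3(BJ)/def2-SVP moves the barrier, counted from the separated molecules, by 0.5 kcal/mol, which counts as about the same, both in electronic energy in the gas phase. For the next functional, set against B3LYP-D3(BJ)/def2-SVP, PBE0-D3(BJ)/def2-SVP//B3LYP-D3(BJ)/def2-SVP lowers the barrier, counted from the separated molecules, by 3.6 kcal/mol, both in electronic energy in the gas phase. For the remaining comparison, set against B3LYP-D3(BJ)/def2-SVP, ωB97X-D/def2-SVP//B3LYP-D3(BJ)/def2-SVP raises the barrier, counted from the separated molecules, by 1.4 kcal/mol, both in electronic energy in the gas phase.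

Continuum models of a solvent come at the end of the list. In the first of them, going from the gas phase to a conductor-like polarizable continuum model of toluene at B3LYP-D3(BJ)/def2-SVP, in electronic energy, lowers the barrier, counted from the separated molecules, by 4.9 kcal/mol. In its companion model for the same solvent, going from the gas phase to the SMD (solvation model based on density) continuum model of toluene at B3LYP-D3(BJ)/def2-SVP, in electronic energy, lowers the barrier, counted from the separated molecules, by 5.0 kcal/mol. The other solvent comes next, where going from the gas phase to a conductor-like polarizable continuum model of acetonitrile at B3LYP-D3(BJ)/def2-SVP, in electronic energy, lowers the barrier, counted from the separated molecules, by 9.6 kcal/mol. Its companion model completes the series, and there going from the gas phase to the SMD (solvation model based on density) continuum model of acetonitrile at B3LYP-D3(BJ)/def2-SVP, in electronic energy, lowers the barrier, counted from the separated molecules, by 10.6 kcal/mol.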